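The case is a small one, and each reacting carbon carries something different: `O=[C:5]=[C:8](F)F.C[C:6]#[C:4]Br>>C[C:6]1=[C:4](Br)[C:8](F)(F)[C:5]1=O`. In the ketene `O=[C:5]=[C:8](F)F`, C8 carries two fluorine atoms and C5 carries the oxygen. In the alkyne `C[C:6]#[C:4]Br`, C4 carries the bromine and C6 carries the methyl group. The step drawn here, read from left to right, is a [2+2] cycloaddition of a ketene with an alkyne to a cyclobutenone.

Two bonds form, C8-C4 and C5-C6. C8-C5, drawn double in the ketene, drops to a single bond. C6-C4, drawn triple in the alkyne, stands as the double bond of the product. The drawn product is a ring of four carbon atoms: C8 with its two fluorines lies beside C4 with its bromine, and C5 with its oxygen lies beside C6 with its methyl group.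

The drawing gives connectivity and nothing about energy, which leaves two questions open. How high is the barrier, and how much energy does the step release? And how far do those two numbers differ from one level of theory to another while the structures stay as they are?

The saddle point and the minima on both sides were optimised at B3LYP-D3(BJ)/def2-SVP, and each further level discussed here is a single point on those structures. Unless something else is named, an energy here is an electronic energy at B3LYP-D3(BJ)/def2-SVP in the gas phase and a barrier is counted from the separated molecules. The optimised saddle point comes with a barrier of 3.5 kcal/mol at B3LYP-D3(BJ)/def2-SVP in the gas phase, in electronic energy, above the separated molecules. For the whole step the calculation has a -78.7 kcal/mol reaction energy at B3LYP-D3(BJ)/def2-SVP in the gas phase, in electronic energy, between the separate, relaxed molecules of the two sides.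

A change of basis set comes next, at B3LYP-D3(BJ)/def2-TZVP. This level gives a barrier of 5.1 kcal/mol at B3LYP-D3(BJ)/def2-TZVP//B3LYP-D3(BJ)/def2-SVP in the gas phase, in electronic energy, above the separated molecules. The two ends of the step are separated by a -74.2 kcal/mol reaction energy at B3LYP-D3(BJ)/def2-TZVP//B3LYP-D3(BJ)/def2-SVP in the gas phase, in electronic energy, between the separate, relaxed molecules of the two sides. Going from B3LYP-D3(BJ)/def2-SVP to B3LYP-D3(BJ)/def2-TZVP//B3LYP-D3(BJ)/def2-SVP, in electronic energy in the gas phase, raises the barrier, counted from the separated molecules, by 1.6 kcal/mol.

Two further functionals keep the basis set of the geometry's own level, and PBE0-D3(BJ)/def2-SVP is the one to take up now. Its single points yield a barrier of 2.2 kcal/mol at PBE0-D3(BJ)/def2-SVP//B3LYP-D3(BJ)/def2-SVP in the gas phase, in electronic energy, above the separated molecules. For the step as a whole they yield a -87.4 kcal/mol reaction energy at PBE0-D3(BJ)/def2-SVP//B3LYP-D3(BJ)/def2-SVP in the gas phase, in electronic energy, between the separate, relaxed molecules of the two sides. Going from B3LYP-D3(BJ)/def2-SVP to PBE0-D3(BJ)/def2-SVP//B3LYP-D3(BJ)/def2-SVP, in electronic energy in the gas phase, lowers the barrier, counted from the separated molecules, by 1.3 kcal/mol.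

The second of the two is ωB97X-D/def2-SVP. On the same structures it yields a barrier of 8.0 kcal/mol at ωB97X-D/def2-SVP//B3LYP-D3(BJ)/def2-SVP in the gas phase, in electronic energy, above the separated molecules. The step as a whole comes with a -83.4 kcal/mol reaction energy at ωB97X-D/def2-SVP//B3LYP-D3(BJ)/def2-SVP in the gas phase, in electronic energy, between the separate, relaxed molecules of the two sides. Going from B3LYP-D3(BJ)/def2-SVP to ωB97X-D/def2-SVP//B3LYP-D3(BJ)/def2-SVP, in electronic energy in the gas phase, raises the barrier, counted from the separated molecules, by 4.5 kcal/mol.

The remaining level, M06-2X/def2-TZVP, differs from the geometry's own level in functional and in basis set alike. Its single points yield a barrier of 8.2 kcal/mol at M06-2X/def2-TZVP//B3LYP-D3(BJ)/def2-SVP in the gas phase, in electronic energy, above the separated molecules. For the whole step there is a -74.9 kcal/mol reaction energy at M06-2X/def2-TZVP//B3LYP-D3(BJ)/def2-SVP in the gas phase, in electronic energy, between the separate, relaxed molecules of the two sides. Going from B3LYP-D3(BJ)/def2-SVP to M06-2X/def2-TZVP//B3LYP-D3(BJ)/def2-SVP, in electronic energy in the gas phase, raises the barrier, counted from the separated molecules, by 4.7 kcal/mol.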